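`C[S@@:3](=[O:4])[C@:7]1(c2c(F)c(F)c(F)c(F)c2F)CC[CH2:6]1>>C[S:3][OH:4].Fc1c(F)c(F)c([C:7]2=[CH:6]CC2)c(F)c1F`

`C[S@:3](=[O:4])[C@:7]1(C2CCCC2)CC[CH2:6]1>>C[S:3][OH:4].C1CCC([C:7]2=[CH:6]CC2)C1`

As drawn, from left to right, either reaction is a sulfoxide syn elimination.

Both reactions share one core: a sulfoxide whose sulfur, S3, carries a methyl group, the oxygen O4 and a carbon of a cyclobutane ring. That ring carbon is C7, and its ring neighbour C6 carries the hydrogen H6. The bond work is the same in each reaction: the oxygen O4 picks up H6 from C6 while the sulfur comes off C7. H6-O4 forms, H6-C6 breaks and C7-S3 breaks. S3-O4 drops to a single bond, C6-C7 rises to a double bond, and the ring stays closed as a cyclobutene.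

The one group that changes is the second substituent on C7. In the pentafluorophenyl member it is a benzene ring with fluorine on all five free positions, joined to C7 through its remaining ring carbon. In the cyclopentyl member it is a saturated ring of five carbons, joined to C7 through one of them. Either way the group stands directly on a reacting atom, with S3 and C6 as the neighbours of that atom, and it stays on C7 throughout.

Each reaction gives two products. One is common to both: a small molecule in which S3 carries the methyl group and O4, and O4 carries the former H6. The other is the cyclobutene with the varied group on C7.

All barriers here are electronic energies in the gas phase; no structure is optimised anew for either level: the geometries are those of B3LYP-D3(BJ)/def2-SVP; the zero of both barriers is the reactant at its lowest located minimum; two barriers that lie 1.0 kcal/mol or less apart count as too close to call.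

At B3LYP-D3(BJ)/def2-SVP, the pentafluorophenyl member has a barrier of 23.5 kcal/mol and the cyclopentyl member one of 26.3 kcal/mol; the gap is 2.8 kcal/mol, and the lower barrier is the pentafluorophenyl member's.

The pentafluorophenyl member comes to a barrier of 29.4 kcal/mol at B3LYP-D3(BJ)/def2-TZVP, the cyclopentyl member to one of 32.7 kcal/mol, a gap of 3.3 kcal/mol with the pentafluorophenyl member as the lower.

Between B3LYP-D3(BJ)/def2-SVP and B3LYP-D3(BJ)/def2-TZVP the two barriers move by +5.9 kcal/mol (the pentafluorophenyl member) and +6.4 kcal/mol (the cyclopentyl member); the gap, the cyclopentyl member's barrier less the pentafluorophenyl member's, goes from +2.8 kcal/mol to +3.3 kcal/mol: a move of 0.5 kcal/mol.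

With 74 pairs of 69 reactions of this class counted, the median size of a barrier's move is 6.2 kcal/mol, that of a gap's move 0.7 kcal/mol; 1.5 kcal/mol or less holds for eight of ten gaps; the order that is called at B3LYP-D3(BJ)/def2-SVP, in 59 pairs, stands at B3LYP-D3(BJ)/def2-TZVP in 54, is turned round in none and is too close to call in 5; the count holds this pair too.

If a further pair of this class is in question, the gap at B3LYP-D3(BJ)/def2-SVP carries over to B3LYP-D3(BJ)/def2-TZVP as it is, within 1.5 kcal/mol in eight cases of ten; a single barrier is another matter: its median move, 6.2 kcal/mol, is at least twice the gap's, 0.7 kcal/mol; none of these numbers says how accurate either level is.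

This pair's own move of the gap, 0.5 kcal/mol, lies within the 1.5 kcal/mol of eight in ten; the pair's order holds: the pentafluorophenyl member has the lower barrier at B3LYP-D3(BJ)/def2-SVP and at B3LYP-D3(BJ)/def2-TZVP.

How often such an estimate holds was counted on some computed cases of the class; for further cases it may hold less often.

With the geometries unchanged, a better level, ωB97M-V/def2-TZVP, gives barriers of 38.0 kcal/mol for the pentafluorophenyl member and 38.6 kcal/mol for the cyclopentyl member. By those values the two barriers are too close to rank.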